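`CO[C:1]#[CH:6].C1CC1O[BH:2]OC1CC1`

Take the reacting atoms as drawn, with their groups: a methoxy oxygen on C1, one hydrogen on C6, and two oxygens plus H2 on B2, in `CO[C:1]#[CH:6].C1CC1O[BH:2]OC1CC1>>CO[C:1](=[CH2:6])[B:2](OC1CC1)OC1CC1`. As drawn, from left to right, this step is a hydroboration of an alkyne by a free monomeric borane, boron and hydrogen adding to one side over four centres. What are the molecules? On the left you have `[CH:6]#[C:1]OC`, a terminal alkyne whose triple bond runs between C1 and C6. Beside it stands `[BH:2](OC1CC1)OC1CC1`, a borane. Each of its oxygens carries a cyclopropyl group, a carbon ring of three atoms. On the right you have one molecule, `[CH2:6]=[C:1](OC)[B:2](OC1CC1)OC1CC1`, an alkene that also carries boron. Which bonds are new? C1-B2 forms, and C6-H2 forms. Which bond is gone? B2-H2 breaks, and H2 passes from boron to C6. You also see C1-C6 drawn triple on the left and double on the right. Where does each atom stand on the product side? C1 has three neighbours: the methoxy oxygen, B2 and C6. C6 is a methylene end with two hydrogens, the former H2 being one of them. And boron? B2 has C1 and its two oxygens as neighbours.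

All energies are electronic energies in the gas phase; the two levels differ in how the energy is computed, not in the structures: the geometries are those of B3LYP-D3(BJ)/def2-SVP; by reaction energy is meant the difference between the separate, relaxed molecules of the two sides. This step's reaction energy is -61.2 kcal/mol at B3LYP-D3(BJ)/def2-SVP and -58.0 kcal/mol at ωB97M-V/def2-TZVP: a shift of +3.2 kcal/mol. In this class, with 104 steps counted, the median shift is +3.6 kcal/mol, with eight of ten between +2.8 kcal/mol and +4.4 kcal/mol; this step is among those counted and lies inside that span. With a further step of this class in hand, the class's rule gives that step's reaction energy at ωB97M-V/def2-TZVP as the one at B3LYP-D3(BJ)/def2-SVP plus 3.6 kcal/mol, usually to within 0.8 kcal/mol, as far as that span reaches from the median; the margin is on the shift between the two levels alone, not on how accurate either level is. For this step the rule yields -61.2 kcal/mol plus 3.6 kcal/mol, that is -57.6 kcal/mol; the value computed at ωB97M-V/def2-TZVP is -58.0 kcal/mol, 0.4 kcal/mol away, inside the margin.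

How often such an estimate holds was counted on some computed cases of the class; for further cases it may hold less often.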